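The case under discussion is the step `CCC[C@@H:2]1[CH2:8][c:1]2[cH:11][cH:10][cH:9][cH:4][c:5]21>>CCC/[CH:2]=[c:5]1/[c:1](=[CH2:8])[cH:11][cH:10][cH:9][cH:4]1`. On the left, C2 carries a propyl chain and one hydrogen and is the one stereocentre of the molecule, while its neighbour C8 is a methylene group with no substituent. These two carbons are bonded to each other, and each is bonded to one carbon of a benzene ring: C2 to C5, C8 to C1. C1 and C5 are adjacent in that ring, so C2, C8, C1 and C5 make up a four-membered ring fused to the six-membered one. The remaining ring positions, C4, C9, C10 and C11, carry hydrogen alone.

On the right the four-membered ring is gone. C2-C8 breaks, and that is the one bond lost; no bond forms between atoms that were apart. The six-membered ring remains, and it now carries two exocyclic double bonds on adjacent carbons: C2-C5 rises to a double bond at the end with the propyl chain, and C1-C8 rises to a double bond at the methylene end. C1-C5 drops to a single bond. The ring drawn as benzene on the left is drawn on the right with two double bonds inside it, C11-C10 and C9-C4, and with C4-C5 and C1-C11 as single bonds. C2 now has three neighbours, a hydrogen, the chain and C5, and is no stereocentre; its double bond to C5 is drawn with a defined geometry. What remains to ask is how high the barrier of this opening stands.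

Energies are electronic, at B3LYP-D3(BJ)/def2-SVP; the barrier is counted from the minimum at the reactant end of the path; each number in a solvent rests on single points at the gas-phase geometries and is set against the gas phase; 0.5 kcal/mol or less counts as about the same. For this ring opening the calculation gives a barrier of 39.9 kcal/mol in the gas phase. In acetonitrile the conductor-like model lowers the barrier by 0.5 kcal/mol and SMD raises it by 0.1 kcal/mol: both count as about the same as in the gas phase. In toluene the conductor-like model lowers the barrier by 0.3 kcal/mol and SMD raises it by 0.5 kcal/mol: both count as about the same as in the gas phase. Between the two solvents in the conductor-like model the barrier differs by 0.2 kcal/mol, which counts as about the same. Charges are IAO charges. The labelled atoms as drawn are C2, C8 and the six ring carbons C1, C5, C4, C9, C10 and C11; at them C2-C8 breaks, C2-C5 and C1-C8 rise to double bonds, C1-C5, C4-C5 and C1-C11 drop to single bonds, and C11-C10 and C9-C4 gain double-bond character. Signs aside, the labelled atoms bear 0.11 e more charge at the transition state than at the reactant end of the path. Of every 100 steps computed alike whose labelled atoms bear over 0.10 e more charge, signs aside, at the transition state, acetonitrile in the conductor-like model lowers the barrier in 73, leaves it about the same in 20 and raises it in 7: this step is one of the 20 with about the same barrier; in SMD acetonitrile leaves this step's barrier about the same.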